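The question is how high the barrier of the step `CCO/[C:8](=[C:10](\C)[CH-:2][N+:1](C)=[CH2:4])[CH3:9]>>CCO[C:8](/[C:10](C)=[CH:2]\[N:1](C)[CH3:4])=[CH2:9]` is, and how far that figure depends on the way it is quoted.

The bond H9-C4 has to form and the bond H9-C9 has to break. The step drawn here, read from left to right, is a [1,6] shift of hydrogen from a methyl group, cis to the dipole on the far carbon of the vinyl group, to the methylene end of a vinyl azomethine ylide, giving an N-methyl-1-aminodiene.

On the left, C9 is a methyl group on C8, and C8 also carries the ethoxy group and a double bond to C10. C10 bears a methyl group and is joined to C2, the carbon with the formal negative charge. C2 is joined to N1, which has the formal positive charge, a methyl group and a double bond to the methylene carbon C4. H9 travels from C9 to C4. On the right, both formal charges are gone: C4 is a methyl group on a neutral nitrogen, and C9 is a methylene end. C9-C8 rises to a double bond and C8-C10 drops to a single bond. C10-C2 rises to a double bond and N1-C4 drops to a single bond.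

This leaves several questions open. What is the height of the saddle point above the reactant? What happens to that height at other levels? What does a continuum solvent do to it? Where does the step end in energy?

A barrier needs a convention, so one comes first. Throughout, the level is ωB97M-V/def2-TZVP//B3LYP-D3(BJ)/def2-SVP in the gas phase, the energies are given in electronic energy and a barrier is counted from the minimum at the reactant end of the path, unless something else is named. For this saddle point the calculation gives a barrier that comes to 7.3 kcal/mol above the minimum at the reactant end of the path, in electronic energy at ωB97M-V/def2-TZVP//B3LYP-D3(BJ)/def2-SVP in the gas phase.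

That is one figure for this saddle point. Keeping the structures of the saddle point and of the minima on both sides as B3LYP-D3(BJ)/def2-SVP gave them, the barrier in electronic energy above the minimum at the reactant end of the path in the gas phase is 2.8 kcal/mol at B3LYP-D3(BJ)/def2-SVP, 5.2 kcal/mol at B3LYP-D3(BJ)/def2-TZVP, 3.4 kcal/mol at PBE0-D3(BJ)/def2-TZVP, 6.0 kcal/mol at ωB97X-D/6-311+G(d,p) and 7.3 kcal/mol at ωB97M-V/def2-TZVP. Each of the others can be set against the first of that series. One comparison stays with the same functional: going from B3LYP-D3(BJ)/def2-SVP to B3LYP-D3(BJ)/def2-TZVP//B3LYP-D3(BJ)/def2-SVP, in electronic energy in the gas phase, raises the barrier, counted from the minimum at the reactant end of the path, by 2.4 kcal/mol. The second swaps the functional as well: going from B3LYP-D3(BJ)/def2-SVP to PBE0-D3(BJ)/def2-TZVP//B3LYP-D3(BJ)/def2-SVP, in electronic energy in the gas phase, moves the barrier, counted from the minimum at the reactant end of the path, by 0.6 kcal/mol: the two values count as about the same. The third brings in a further functional and basis set: going from B3LYP-D3(BJ)/def2-SVP to ωB97X-D/6-311+G(d,p)//B3LYP-D3(BJ)/def2-SVP, in electronic energy in the gas phase, raises the barrier, counted from the minimum at the reactant end of the path, by 3.2 kcal/mol.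

The last variation concerns the medium, with two continuum models for each of two solvents. At B3LYP-D3(BJ)/def2-SVP, in electronic energy, a conductor-like polarizable continuum model of acetonitrile in place of the gas phase moves the barrier, counted from the minimum at the reactant end of the path, by 0.7 kcal/mol: the two values count as about the same. Likewise, at B3LYP-D3(BJ)/def2-SVP, in electronic energy, the SMD (solvation model based on density) continuum model of acetonitrile in place of the gas phase moves the barrier, counted from the minimum at the reactant end of the path, by 0.5 kcal/mol: the two values count as about the same. For the other solvent, at B3LYP-D3(BJ)/def2-SVP, in electronic energy, a conductor-like polarizable continuum model of toluene in place of the gas phase moves the barrier, counted from the minimum at the reactant end of the path, by 0.4 kcal/mol: the two values count as about the same. With the second model of that solvent, at B3LYP-D3(BJ)/def2-SVP, in electronic energy, the SMD (solvation model based on density) continuum model of toluene in place of the gas phase moves the barrier, counted from the minimum at the reactant end of the path, by 0.1 kcal/mol: the two values count as about the same.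

What remains is where the step leads. The step shows a reaction energy of -24.9 kcal/mol between the minima at the two ends of the path, in electronic energy at B3LYP-D3(BJ)/def2-SVP in the gas phase. The calculation also finds a reaction energy of -27.5 kcal/mol between the minima at the two ends of the path, in electronic energy at ωB97M-V/def2-TZVP//B3LYP-D3(BJ)/def2-SVP in the gas phase.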